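Let us start with what the forecaster could see: the structures, the bonds that change, the level and the medium. It could see no energy, no length and no bond order from the calculation. We write the reaction on the board as drawn: `C[C:3](C)=[C:2](C)C.N[CH2:1][NH2:5]>>[H]/[N:5]=[CH:1]/N.C[CH:3](C)[CH:2](C)C`. Partner A is `N[CH2:1][NH2:5]`, which bears C1, H5, N5 and H1, and partner B is `C[C:3](C)=[C:2](C)C`, which bears C2 and C3.

Let us read the labels slowly. C1 is the central carbon of partner A. It carries H1, a second hydrogen and two nitrogens, and one of these nitrogens is N5, which carries H5. C2 and C3 are the alkene carbons of partner B, joined by the double bond, and each bears two methyl groups. Two bonds form, H1-C3 and H5-C2. Two bonds break, C1-H1 and N5-H5. C1-N5 rises to a double bond and C3-C2 drops to a single bond. H1 travels from C1 to C3, and H5 travels from N5 to C2. At the transition state the reacting atoms C1, H1, C3, C2, H5 and N5 form a ring of six atoms. We keep that ring in view while we work.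

From these structures the forecaster reasoned toward a barrier. It thought that a carbon-hydrogen bond would give up its hydrogen less eagerly than a nitrogen-hydrogen bond. It reasoned that breaking the bond from C1 to H1 would be the expensive part. The forecaster judged that the second amino group on C1 would help somewhat. The forecaster expected the new carbon-hydrogen bonds and the new carbon-nitrogen double bond to make the step exothermic. The forecaster concluded that a costly step with such a drive should have a central transition state. It pictured C1-H1 stretched at that point. It guessed a length for that bond and one for H5-C2, which it expected to be still long. It guessed a barrier as well.

Now we turn to the calculation. The path runs in one stage. The saddle point is the place to look. At C1 the calculation has C1-H1 measuring 1.11 Å at the reactant end of the path and C1-H1 measuring 1.44 Å at the transition state. The forecast of 1.40 Å for C1-H1 is 0.04 Å shorter than the calculated value and counts as a hit.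

We move across the ring to C2, where the optimised structure has H5-C2 measuring 1.51 Å, against H5-C2 measuring 1.11 Å at the product end of the path. The blind forecast of 1.45 Å for H5-C2 at the transition state is 0.06 Å shorter than the calculated value and counts as a hit.

For the other two transferring bonds, the optimised geometry has H1-C3 measuring 1.31 Å and N5-H5 measuring 1.19 Å.

Next we want a measure beyond lengths. Bond orders are Wiberg bond orders in the IAO basis and charges are IAO charges, at B3LYP-D3(BJ)/def2-SVP. Around C1 and N5, C1-H1 has covered 57% of the way to its product bond order at the transition state, and N5-H5 has covered 34% of the way to its product bond order. At the alkene carbons, H1-C3 has covered 56% of the way to its product bond order, and H5-C2 has covered 33% of the way to its product bond order. The two remaining bonds of the ring show a bond order of 1.30 for C1-N5 and a bond order of 1.25 for C3-C2.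

What look does all this give the transition state? The four forming and breaking bonds have made 45% of their change in bond order on average, and the calculation has a synchronicity of 0.83 at the transition state. The blind forecast that the transition state would be central holds: this is a central transition state.

We can also ask which way charge moves between the partners. Partner A has given up 0.16 e of charge at the transition state, and partner B has taken up 0.16 e of charge at the transition state. The frontier orbitals stand beside this: the gap from the HOMO of partner B to the LUMO of partner A at B3LYP-D3(BJ)/def2-SVP, 7.6 eV, is larger than the gap from the HOMO of partner A to the LUMO of partner B at B3LYP-D3(BJ)/def2-SVP, 6.9 eV.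

Now the energies, which we have kept for the end. Unless something else is named, an energy here is an electronic energy at ωB97M-V/def2-TZVP on geometries from B3LYP-D3(BJ)/def2-SVP in the gas phase, and a barrier is counted from the complex of the two partners. For the whole step the calculation gives a reaction energy of -14.2 kcal/mol in electronic energy between the minima at the two ends of the path at ωB97M-V/def2-TZVP//B3LYP-D3(BJ)/def2-SVP in the gas phase.

How is the cost shared between the partners at the saddle point? The electronic distortion energy of partner A at B3LYP-D3(BJ)/def2-SVP in the gas phase, 48.8 kcal/mol, is larger than that of partner B, 18.9 kcal/mol. Against this cost stands an electronic interaction energy of -32.1 kcal/mol between the two distorted partners at the transition state at B3LYP-D3(BJ)/def2-SVP in the gas phase.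

That leaves the height of the climb from the complex, the number we have been working toward. With the saddle point and the minima on both sides kept as optimised at B3LYP-D3(BJ)/def2-SVP, the barrier in electronic energy above the complex of the two partners in the gas phase comes to 41.2 kcal/mol at B3LYP-D3(BJ)/def2-SVP, 49.1 kcal/mol at M06-2X/def2-TZVP and 49.7 kcal/mol at ωB97M-V/def2-TZVP. The blind forecast of 39.0 kcal/mol for the barrier in electronic energy above the complex of the two partners at ωB97M-V/def2-TZVP//B3LYP-D3(BJ)/def2-SVP in the gas phase lies 10.7 kcal/mol under the calculated value.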